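`CC[C@H:3]([CH2:5]C1CC1)[N+:6](C)(C)[O-:4]`

On C3 sit an ethyl group, one hydrogen and the nitrogen N6, which bears a formal positive charge, two methyl groups and the oxygen O4 with its formal negative charge. Next to C3 stands C5, a methylene carbon that carries a cyclopropyl group and the hydrogen H5. The whole step reads `CC[C@H:3]([CH2:5]C1CC1)[N+:6](C)(C)[O-:4]>>CC/[CH:3]=[CH:5]/C1CC1.C[N:6](C)[OH:4]`.

As drawn, from left to right, this step is a Cope elimination.

Which bonds change? H5-C5 breaks and H5-O4 forms: H5 passes from C5 to O4. C3-N6 breaks as well, and C5-C3 rises to a double bond.

What do the two products look like? One is the alkene, with the ethyl group on C3 and the cyclopropyl group on C5, drawn trans across the double bond. The other is dimethylhydroxylamine, with two methyl groups on N6 and the former H5 on O4. Neither product bears a formal charge, and the stereocentre drawn at C3 is gone in the alkene.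

The structures are the gas-phase ones throughout, and a solvent model is laid on them in single-point calculations; as its zero a barrier has the reactant at its lowest located minimum; the level is B3LYP-D3(BJ)/def2-SVP throughout, and the kind of energy is electronic.

This step has a barrier of 17.0 kcal/mol in the gas phase and one of 19.4 kcal/mol in a conductor-like polarizable continuum model of toluene: a change of +2.4 kcal/mol.

Among the steps counted for the class, 86 in all, the shifts centre on a median of +2.4 kcal/mol, with eight of ten inside +1.5 kcal/mol to +3.0 kcal/mol; this step, itself not counted, lies within that span.

As for a further step of this class, add 2.4 kcal/mol to the value in the gas phase, and the result estimates that step's barrier in the conductor-like model of toluene, plus or minus 0.9 kcal/mol, the farthest that the span runs from its median; the margin is as wide as the shift scatters in the class and says nothing of a model's accuracy.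

Put to this step, the rule gives 17.0 kcal/mol plus 2.4 kcal/mol, or 19.4 kcal/mol: to the tenth the barrier computed in the conductor-like model of toluene; the barrier in the gas phase, left as it is, lies 2.4 kcal/mol from the value computed in the conductor-like model of toluene. On the same geometries the more reliable ωB97M-V/def2-TZVP gives this step a gas-phase barrier of 25.8 kcal/mol.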